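Which bonds change in the step `C=C1O[CH2:8][N+:4]1(C)[O-:3]>>C=C1O[CH2:8][O:3][N:4]1C`, and how high is its barrier?

O3 is a negatively charged oxygen on N4, N4 is a positively charged nitrogen that also bears a methyl group, and C8 is a methylene carbon between N4 and a ring oxygen. The bonds that change in this step: a carbon-oxygen bond forms and a carbon-nitrogen bond breaks; the members of its class, steps that start from one molecule, drawn from a public data set and recomputed here, share this pattern. For the class it counts which bonds change and which of them share an atom, nothing else in the molecule; no member has more than 10 non-hydrogen atoms.

The reactant `C=C1O[CH2:8][N+:4]1(C)[O-:3]` is a single neutral molecule built on a four-membered ring of two carbons, one oxygen and one nitrogen. The second ring carbon bears an exocyclic methylene group through a double bond and links the ring oxygen to N4. O3 stands outside this ring. In this step C8-N4 breaks and C8-O3 forms. The product `C=C1O[CH2:8][O:3][N:4]1C` is a five-membered ring of two carbons, two oxygens and one nitrogen, and it carries no formal charges. C8 now bears two oxygens, O3 links C8 to N4, and N4 is a neutral nitrogen with three bonds.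

In this class one molecule passes through the saddle point; level, geometries and harmonic frequencies: B3LYP-D3(BJ)/def2-SVP, gas phase; both barriers count from the minimum at the reactant end of the path. The energy that vibrations keep at absolute zero, the zero-point energy, differs between starting point and saddle point: that difference is added to the electronic barrier. The electronic barrier of this step, 44.3 kcal/mol, becomes 42.9 kcal/mol with zero-point energy: the correction amounts to -1.4 kcal/mol. 137 steps of the class are counted: their median correction is -2.1 kcal/mol, and four of five run from -2.7 kcal/mol to -0.9 kcal/mol; this step's correction lies inside that range. With 2.1 kcal/mol taken off, the electronic barrier met the barrier with zero-point energy within 1.2 kcal/mol in at least four of five counted steps; the same serves for a further step of the class. What the median correction gives here, 42.2 kcal/mol, misses the computed 42.9 kcal/mol by 0.7 kcal/mol: inside the margin.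

How often such an estimate holds was counted on some computed cases of the class; for further cases it may hold less often.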